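In the step `[CH:9]#[N+:5][NH-:2].O=[N+]([O-])c1cccc(C[C:6]#[CH:4])c1>>O=[N+]([O-])c1cccc(C[c:6]2[cH:9][n:5][nH:2][cH:4]2)c1`, which bonds are new, which are gone, and what sits at the reacting atoms?

A methylene group sits on C6 and links it to a benzene ring, which bears a nitro group meta to that link, while C4, the chain end of the triple bond C6-C4, carries one hydrogen. As drawn, from left to right, this step is a 1,3-dipolar cycloaddition of a nitrile imine to an alkyne.

In the nitrile imine, C9 carries one hydrogen and is joined by a triple bond to N5, which bears the formal positive charge. N5 is joined by a single bond to N2, which carries one hydrogen and the formal negative charge. The product side holds one molecule, `O=[N+]([O-])c1cccc(C[c:6]2[cH:9][n:5][nH:2][cH:4]2)c1`, a pyrazole with the methylene link to the nitrobenzene ring on C6.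

Two bonds form: C9-C6 forms between the carbon of the nitrile imine and the alkyne carbon that bears the methylene group, and N2-C4 forms between the negatively charged nitrogen and the alkyne's chain end. These two bonds close a ring of five atoms. The triple bonds of the left side are gone: C9 and N5 stay bonded as neighbours in the ring, and C6 and C4 likewise. In the ring, C6 has C9 and C4 as its neighbours, and N2 is the nitrogen with a hydrogen, while N5 carries none. The product's formal charges sit in the nitro group alone.

One set of geometries, optimised at B3LYP-D3(BJ)/def2-SVP, serves both levels; a reaction energy is the difference between the separate, relaxed molecules of the two sides; the energies are electronic, in the gas phase. From M06-2X/def2-TZVP to ωB97M-V/def2-TZVP this step's reaction energy goes from -107.8 kcal/mol to -111.1 kcal/mol; that is a shift of -3.3 kcal/mol. Within the class, over 384 counted steps, the shift has a median of -4.0 kcal/mol, eight of ten from -5.1 kcal/mol to -3.1 kcal/mol; this step, one of those counted, lies inside that span. As to a further step of the class, the class's rule gives its reaction energy at ωB97M-V/def2-TZVP as the one at M06-2X/def2-TZVP less 4.0 kcal/mol; the margin is 1.1 kcal/mol, as far as that span reaches from the median; what the margin covers is the shift's spread among the counted steps, not the error of either level. On this step: -107.8 kcal/mol less 4.0 kcal/mol gives -111.8 kcal/mol, where ωB97M-V/def2-TZVP gives -111.1 kcal/mol; 0.7 kcal/mol apart, inside the margin.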